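The reaction as drawn is `C[N+:6](C)([O-:2])[CH2:7]/[CH:4]=[CH:5]/C=O>>C[N:6](C)[O:2][C@H:5](C=O)[CH:4]=[CH2:7]`. In the reactant, the nitrogen N6 carries a formal positive charge and bears two methyl groups, the oxygen O2 with its formal negative charge, and the methylene carbon C7. As drawn, from left to right, this step is a [2,3]-Meisenheimer rearrangement of an allylic amine oxide. C7 is bonded to C4, which is double-bonded to C5 with a trans arrangement as drawn, and C5 bears a hydrogen and the aldehyde group. Between the two structures, the C7-N6 bond breaks and the new C5-O2 bond forms. C5-C4 drops to a single bond, and C4-C7 rises to a double bond. The product has no formal charges. Its C5 is a stereocentre bearing hydrogen, O2, the aldehyde group and the vinyl group made up of C4 and C7. Every barrier here is an electronic energy at B3LYP-D3(BJ)/def2-SVP; barriers are heights above the reactant at its lowest located minimum; the geometries are those optimised in the gas phase, and a solvent model enters by single-point energies on them. The barrier of this step is 16.0 kcal/mol in a conductor-like polarizable continuum model of acetonitrile, 15.0 kcal/mol in the SMD (solvation model based on density) continuum model of acetonitrile; that makes a shift of -1.0 kcal/mol. Across the 89 steps counted in this class, the shift of the barrier has -1.0 kcal/mol as its median and -1.5 kcal/mol to -0.8 kcal/mol as the span of eight in ten; this step is one of the counted; it lies within that span. Where a further step of this class comes in, take 1.0 kcal/mol off the value in the conductor-like model of acetonitrile, and the result estimates that step's barrier in the SMD model of acetonitrile, in most cases within 0.5 kcal/mol, the span's greatest distance from the median; the margin takes up the spread of the shift: how near a continuum model comes to a real solvent is another matter. For the step at hand, 16.0 kcal/mol less 1.0 kcal/mol gives 15.0 kcal/mol, the very value computed in the SMD model of acetonitrile, to the tenth; had nothing been taken off, 1.0 kcal/mol would lie between the two.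

How often such an estimate holds was counted on some computed cases of the class; for further cases it may hold less often.

On the same geometries the more reliable ωB97M-V/def2-TZVP puts this step's gas-phase barrier 13.9 kcal/mol higher than B3LYP-D3(BJ)/def2-SVP does.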